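The bonds to make and break come straight off the drawn reaction, `Cl[C:7]#[N+:8][O-:2].CO/[CH:5]=[CH:9]/[N+](=O)[O-]>>CO[C@@H:5]1[O:2][N:8]=[C:7](Cl)[C@H:9]1[N+](=O)[O-]`. Two bonds have to form, C7-C9 and O2-C5, and no bond breaks outright. C7-N8 drops to a double bond, and C9-C5 drops to a single bond.

Take the two reactants one at a time. The small one is a chain of three atoms with a chlorine on its carbon end: the chlorine sits on C7, C7 is triply bonded to N8, and N8 is singly bonded to O2. N8 carries a formal plus charge and O2 a formal minus charge. The other reactant is an alkene with a methoxy group on C5 and a nitro group on C9. The chain has two open ends, C7 and O2, and the alkene offers two carbons. Which end goes where? The product settles that as drawn: C7 is joined to C9, the carbon with the nitro group, and O2 is joined to C5, the carbon with the methoxy group. C7 therefore has three neighbours in the product: the chlorine, N8 and C9. C5 holds two oxygens, the methoxy oxygen and O2. Walk round from O2 through N8, C7, C9 and C5 and back to O2, and the product ring has five atoms. N8 and O2 are both neutral in the product. C5 and C9 each keep one hydrogen and are drawn as defined stereocentres. At the saddle point the reacting atoms form a ring of five atoms.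

Energies are electronic, at B3LYP-D3(BJ)/def2-SVP; the barrier is counted from the complex of the two partners; each number in a solvent rests on single points at the gas-phase geometries and is set against the gas phase; 0.5 kcal/mol or less counts as about the same. For this step the calculation gives a barrier of 11.0 kcal/mol in the gas phase. The nitro group stays on C9 and the methoxy group stays on C5 on both sides of the arrow. In the conductor-like model acetonitrile lowers the barrier by 0.3 kcal/mol and toluene lowers it by 0.2 kcal/mol: both count as about the same as in the gas phase. The chlorine stays on C7 on both sides of the arrow. In SMD acetonitrile lowers the barrier by 0.8 kcal/mol and toluene lowers it by 0.1 kcal/mol: the second counts as about the same as in the gas phase. The conductor-like model and SMD lie within 0.5 kcal/mol of each other in the barrier, for each solvent. Charges are IAO charges. The labelled atoms are C7, N8 and O2 of the chain and C5 and C9 of the alkene; at them C7-C9 and O2-C5 form, C7-N8 drops to a double bond, C9-C5 drops to a single bond, and O2-N8 is drawn as a single bond on both sides. At the transition state the labelled atoms bear 0.19 e less charge, signs aside, than at the reactant end of the path. In every 100 steps computed alike whose labelled atoms bear over 0.10 e less charge, signs aside, at the transition state, acetonitrile in the conductor-like model lowers the barrier in 31, raises it in 32 and leaves it about the same in 37: this step belongs to the 37 with about the same barrier; in SMD acetonitrile lowers this step's barrier.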